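Take the bonds that have to be made and broken in `c1ccc(C[C@H:5]([C:4]#[CH:3])[O:2][CH:6]=[CH2:1])cc1>>c1ccc(C[CH:5]=[C:4]=[CH:3][CH2:1][CH:6]=[O:2])cc1`: C1-C3 is the new bond, and O2-C5 is the one that is lost. The step drawn here, read from left to right, is a propargyl Claisen-type [3,3]-sigmatropic rearrangement to an allene.

What is the reactant? You are looking at a vinyl ether, drawn as a single enantiomer. O2 joins two carbons: C6 of the vinyl group and the stereocentre C5. C6 carries one hydrogen and is double-bonded to C1, the methylene end of the vinyl group. C5 carries one hydrogen, a benzyl group and the alkyne carbon C4, and the alkyne ends in C3, which bears a hydrogen. The phenyl ring hangs on the methylene of that benzyl group, and none of its bonds appears among the changes.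

Which atoms have to meet? C1 and C3 are the two ends of the chain C1, C6, O2, C5, C4, C3. Those six are the reacting atoms, and at the saddle point they form a ring of six atoms. What happens to the bonds between them? C6-O2 rises to a double bond, C1-C6 drops to a single bond, and C5-C4 rises to a double bond. C4-C3, a triple bond in the reactant, is a double bond in the product.

And what do you get? The product is `[O:2]=[CH:6][CH2:1][CH:3]=[C:4]=[CH:5]Cc1ccccc1`, with an aldehyde group at C6 and an allene across C3, C4 and C5. C1 now links C3 to C6, and C5 bears the benzyl group.

On geometries from B3LYP-D3(BJ)/def2-SVP throughout: electronic energies in the gas phase, with barriers from the reactant at its lowest located minimum. This step's barrier reads 27.6 kcal/mol at B3LYP/def2-SVP and 25.0 kcal/mol at B3LYP-D3(BJ)/def2-SVP, a move by -2.6 kcal/mol. Its class, 112 steps computed alike, has a median of -2.3 kcal/mol for that change, with eight of ten from -3.9 kcal/mol to -1.1 kcal/mol: this step lies inside that span. A next step of this class computed alike: its barrier at B3LYP/def2-SVP plus the class's median, give or take 1.6 kcal/mol, is what to expect at B3LYP-D3(BJ)/def2-SVP: it held in eight of ten or more of these steps. This step's own sum, 25.3 kcal/mol, misses its barrier at B3LYP-D3(BJ)/def2-SVP by 0.3 kcal/mol: within the allowance; with nothing added the two barriers lie 2.6 kcal/mol apart; this step is itself among the 112 steps counted.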